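A student asks: which atoms of these two molecules actually change their bonds, and which groups sit beside them?

Let us take it slowly and start from the drawing: `Clc1ccc[n:8]c1.CC(C)[C:6](=[O:3])[O:2][OH:1]>>Clc1ccc[n+:8]([O-:1])c1.CC(C)[C:6]([OH:3])=[O:2]`.

The step drawn here, read from left to right, is an oxidation of a pyridine at nitrogen to its N-oxide by a peracid.

The reacting nitrogen, N8, is the ring nitrogen of a chloropyridine, a six-membered ring in which one ring carbon lies between N8 and the carbon that bears the chlorine. As drawn, N8 carries no hydrogen and no charge. In the peracid, an isopropyl group sits on the carbonyl carbon C6. C6 has a double bond to O3 and a single bond to O2, and O2 is joined to O1, the terminal oxygen of the peroxide link, which carries H1.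

The product side also holds two molecules. One is the N-oxide, with a formal plus charge on N8 and a formal minus charge on O1. The other is a carboxylic acid, which keeps the isopropyl group on C6.

Now the bonds, one at a time. N8-O1 forms and O1-O2 breaks, and this gives the ring nitrogen its oxygen. O1-H1 breaks and H1-O3 forms, and O3 becomes the hydroxyl oxygen of the acid. O2-C6 rises to a double bond, and C6-O3 drops to a single bond, with O2 as the carbonyl oxygen of the acid.

Energies, geometries and harmonic frequencies alike come from B3LYP-D3(BJ)/def2-SVP, gas phase; each reaction energy is the difference between the separate, relaxed molecules of the two sides: what the product side has, less what the reactant side has; in this class two molecules become two others; each species counts as an ideal gas at 1 atm, 298.15 K; what is called the entropy term is minus the temperature times the change of entropy: plus where entropy is lost, minus where it is gained. The correction of this step is +1.1 kcal/mol: its reaction energy is -24.4 kcal/mol in electronic energy and -23.3 kcal/mol in free energy. As many molecules come out as went in, so free motion is neither won nor lost to speak of: the entropy term alone comes to +0.7 kcal/mol; the rest of the correction, +0.4 kcal/mol, is zero-point energy and thermal enthalpy. For the 2,488 computed steps of whatever class in which two molecules become two others, the largest with 24 non-hydrogen atoms, +1.9 kcal/mol is the median correction, and from -0.1 kcal/mol to +3.9 kcal/mol lie four in five; without a class to go by, the rule by the count of molecules gives the estimate: the electronic reaction energy itself, with a margin of 3.9 kcal/mol. A step run backwards has the opposite correction, though, so that estimate holds only for steps like those counted. +1.0 kcal/mol is the median correction of 58 counted steps of this one class; four in five of them lie from +0.8 kcal/mol to +1.7 kcal/mol; the step told here stands inside that range. For a further step of the class: add 1.0 kcal/mol to its electronic reaction energy to obtain the one in free energy; margin 0.7 kcal/mol (that range's widest reach from the median: at least four in five of the counted corrections are inside that margin); what the margin covers is the correction's spread, not the error of a reaction energy; a class whose margin is over half of its median (0.7 kcal/mol on 1.0 kcal/mol) settles the correction's sign in four cases of five and leaves its size between +0.8 kcal/mol and +1.7 kcal/mol: the sign carries over, the amount does not. Here the rule by the count of molecules leaves -24.4 kcal/mol as it stands, and the calculation gives -23.3 kcal/mol: a gap of 1.1 kcal/mol, inside that rule's margin of 3.9 kcal/mol. By the class's median, -24.4 kcal/mol plus 1.0 kcal/mol, the estimate for this step is -23.4 kcal/mol: a gap of 0.1 kcal/mol to the computed -23.3 kcal/mol, inside the class's margin of 0.7 kcal/mol; the nearer estimate is the class's.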